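Which groups stand on the reacting atoms of `C[Si](C)(C)CC[c:5]1[n:3][n:7][n:4](C)[n:8]1`? C5 carries a two-carbon chain that ends in a trimethylsilyl group, and N4 carries a methyl group. N3, N7 and N8 carry no substituent.

What does the step do to this ring? As drawn, it runs `C[Si](C)(C)CC[c:5]1[n:3][n:7][n:4](C)[n:8]1>>C[Si](C)(C)CC[C:5]#[N+:8][N-:4]C.[N:7]#[N:3]`. As drawn, from left to right, this step is a loss of dinitrogen from a 2,5-disubstituted tetrazole to a nitrile imine. C5-N3 and N4-N7 break, N3 and N7 leave as dinitrogen, and C5-N8 is a triple bond in the product as drawn.

How hard should that be? The forecaster reasoned that the transition state would have to stretch two bonds at once. It reasoned that the ring would give up its stabilisation before the triple bond of dinitrogen had formed. The forecaster thought that the alkyl chain on C5 would give the nitrile imine poor support. The forecaster judged the step thermally demanding.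

And where should the step end? The forecaster reasoned that dinitrogen would be very stable but that the nitrile imine would be a high-energy dipole. It concluded that the products should lie above the reactant in electronic energy.

How high is the saddle point? Barriers are counted from the reactant at its lowest located minimum; unless something else is named they are given in electronic energy, in the gas phase, at ωB97M-V/def2-TZVP//B3LYP-D3(BJ)/def2-SVP. The calculation finds a 51.7 kcal/mol barrier in electronic energy above the reactant at its lowest located minimum at ωB97M-V/def2-TZVP//B3LYP-D3(BJ)/def2-SVP in the gas phase. The blind forecast of 45.0 kcal/mol for the barrier in electronic energy above the reactant at its lowest located minimum at ωB97M-V/def2-TZVP//B3LYP-D3(BJ)/def2-SVP in the gas phase was 6.7 kcal/mol too low.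

What does the kind of energy do to this number? Going from electronic energy to electronic energy with zero-point energy at B3LYP-D3(BJ)/def2-SVP in the gas phase lowers the barrier, counted from the reactant at its lowest located minimum, by 3.8 kcal/mol, and the step then has a 47.9 kcal/mol barrier in electronic energy with zero-point energy above the reactant at its lowest located minimum at ωB97M-V/def2-TZVP//B3LYP-D3(BJ)/def2-SVP in the gas phase. Enthalpy is the next kind. Going from electronic energy to enthalpy at B3LYP-D3(BJ)/def2-SVP in the gas phase lowers the barrier, counted from the reactant at its lowest located minimum, by 3.1 kcal/mol, and the step has a 48.6 kcal/mol barrier in enthalpy above the reactant at its lowest located minimum at ωB97M-V/def2-TZVP//B3LYP-D3(BJ)/def2-SVP in the gas phase. Free energy comes after it. Going from electronic energy to free energy (harmonic, 1 atm) at B3LYP-D3(BJ)/def2-SVP in the gas phase lowers the barrier, counted from the reactant at its lowest located minimum, by 4.4 kcal/mol, and the step has a 47.3 kcal/mol barrier in free energy (harmonic, 1 atm) above the reactant at its lowest located minimum at ωB97M-V/def2-TZVP//B3LYP-D3(BJ)/def2-SVP in the gas phase.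

Do the low modes and the standard state enter? With low modes after Grimme, the saddle point has a 47.3 kcal/mol barrier in free energy (low modes after Grimme, 1 atm) above the reactant at its lowest located minimum at ωB97M-V/def2-TZVP//B3LYP-D3(BJ)/def2-SVP in the gas phase. The standard state of a free energy for dissolved species is the reference concentration at which each species is taken. The harmonic count then gives a 47.3 kcal/mol barrier in free energy (harmonic, 1 M) above the reactant at its lowest located minimum at ωB97M-V/def2-TZVP//B3LYP-D3(BJ)/def2-SVP in the gas phase. With both choices made, the calculation arrives at a 47.3 kcal/mol barrier in free energy (low modes after Grimme, 1 M) above the reactant at its lowest located minimum at ωB97M-V/def2-TZVP//B3LYP-D3(BJ)/def2-SVP in the gas phase.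

From where else can the count start? The end of the path itself offers a second zero. There the calculation shows a 51.7 kcal/mol barrier in electronic energy above the minimum at the reactant end of the path at ωB97M-V/def2-TZVP//B3LYP-D3(BJ)/def2-SVP in the gas phase.

Where does the step lead? The path has a reaction energy of 27.4 kcal/mol in electronic energy between the minima at the two ends of the path at ωB97M-V/def2-TZVP//B3LYP-D3(BJ)/def2-SVP in the gas phase. It also has a reaction energy of 26.1 kcal/mol in electronic energy between the minima at the two ends of the path at B3LYP-D3(BJ)/def2-SVP in the gas phase. The two molecules have a reaction energy of 29.6 kcal/mol in electronic energy between the separate, relaxed molecules of the two sides at ωB97M-V/def2-TZVP//B3LYP-D3(BJ)/def2-SVP in the gas phase. The blind forecast of 17.0 kcal/mol for the reaction energy in electronic energy between the separate, relaxed molecules of the two sides at ωB97M-V/def2-TZVP//B3LYP-D3(BJ)/def2-SVP in the gas phase was 12.6 kcal/mol too low.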